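How high is the barrier facing the saturated ring of this molecule? The answer begins with the drawing: `Fc1ccc(-c2nc(-c3ccccc3)[nH]c2-c2ccnc3[nH][c:7]([CH:2]4[CH2:5][CH2:3][CH2:1][CH2:4][CH2:6]4)cc23)cc1`. An imidazole stands at its centre, with a phenyl group on the carbon between its nitrogens, a fluorophenyl group on a neighbouring carbon, and a fused pyrrolopyridine on the other. The pyridine ring of that fused system holds the imidazole, and its pyrrole ring holds C7, the carbon next to the ring nitrogen bearing hydrogen. Atom C7 is bonded to C2 of the ring C2-C6-C4-C1-C3-C5, whose other carbons are methylene groups. The motion is a cyclohexane ring moving out of its chair. Atoms C5 and C6 flank C2, and C1 faces it across the ring. The neural network potential OrbMol v2 provided both energies and geometries.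

A forecaster noted that only C2 carried a substituent and that the remaining ring carbons were bare methylene groups, and took parent cyclohexane as the guide. The forecaster reasoned that leaving the chair demanded a passage through a half-chair-like geometry, in which ring bonds were forced toward eclipsing and ring angles opened, and this torsional and angle strain was taken to set the barrier. The flattening was thought easiest to place away from C2, or to arrange with C7 pseudo-equatorial, while the aromatic group turned about the C2-C7 bond to avoid its neighbours. The imidazole and fluorophenyl parts seemed too far away to matter beyond a faint contact. The twist-boat was judged to keep some eclipsing and a weak flagpole-type contact, with little extra penalty for C7 in an outward site. The relaxed equatorial chair left the substituent little to gain either, and the forecast settled on values at or just under those of the parent ring.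

The chair is the one in which C7 on C2 is equatorial. A chair stands at the start and a twist-boat at the end. The total pucker of the ring goes from 0.58 Å in the chair to 0.59 Å in the transition structure and to 0.79 Å in the twist-boat. Counting starts at the starting form, in gas-phase electronic energy, unless noted. The step takes a climb of 11.5 kcal/mol in electronic energy to the saddle point and carries a free energy barrier of 11.3 kcal/mol at 298 K (low modes treated after Grimme). The path was traced from one initial conformer. The forecast of 10.7 kcal/mol for the barrier in electronic energy lay 0.8 kcal/mol too low. Counted from the start, the final form is 6.0 kcal/mol higher in electronic energy. For end minus start in electronic energy the guess came to 5.8 kcal/mol, 0.2 kcal/mol too low. The potential was fitted to ωB97M-V with def2-TZVPD. From the final form, the ring faces 5.5 kcal/mol in electronic energy for the reverse step. In free energy at 298 K, the end minus the start is 5.5 kcal/mol. The opposite chair lies beyond this step and was not calculated.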